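How high is the barrier of this allyl ether step, when one saddle point can be quoted as several different numbers?

Let us start with the structures, ahead of any energy. The reaction as drawn is `c1c[c:2](C2CCC2)[cH:9][cH:4][c:7]1[O:5][CH2:3][CH:10]=[CH2:1]>>C1=C[C:2](C2CCC2)=[CH:9][C@@H:4]([CH2:1][CH:10]=[CH2:3])[C:7]1=[O:5]`. On the left, O5 sits on C7 of a benzene ring and carries an allyl chain: C3 is the methylene next to oxygen, C10 the middle carbon and C1 the terminal methylene, double-bonded to C10. C4, next to C7 in the ring, bears a hydrogen. A cyclobutyl group sits on C2, opposite C7 across the ring, and C9 lies between C2 and C4. As drawn, from left to right, this step is a Claisen-type [3,3]-sigmatropic rearrangement of an allyl vinyl or allyl aryl ether, sulfide or amine.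

Now read the two sides against each other. C4-C1 forms and O5-C3 breaks. C7-O5 rises to a double bond, and so does C3-C10, while C10-C1 drops to a single bond. In the ring, C4-C7 and C4-C9 each drop to a single bond, and C9-C2 rises to a double bond. The product is a ring ketone, with the allyl chain and a hydrogen both on C4. The atoms O5, C3, C10, C1, C4 and C7 make up the six-membered ring of the saddle point, and they lie roughly as in the boat form of cyclohexane.

What should all this cost? The forecaster reasoned that the climb would have to pay for giving up the benzene ring. The forecaster argued that a boat arrangement would cost more than a chair. The forecaster judged that the cyclobutyl group would neither help nor hinder the climb. The forecaster reasoned that the product would also pay for the lost ring. The new carbonyl and the new carbon-carbon bond should win back much of that cost. The forecaster concluded that the product would lie slightly above the reactant.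

One convention comes ahead of the numbers: unless the sentence names something else, read every energy as electronic energy at ωB97M-V/def2-TZVP on geometries from B3LYP-D3(BJ)/def2-SVP in the gas phase and every barrier as measured from the reactant at its lowest located minimum. For this boat saddle point the calculation finds a 44.9 kcal/mol barrier above the reactant at its lowest located minimum, in electronic energy at ωB97M-V/def2-TZVP//B3LYP-D3(BJ)/def2-SVP in the gas phase. The blind forecast of 37.0 kcal/mol for the barrier in electronic energy above the reactant at its lowest located minimum at ωB97M-V/def2-TZVP//B3LYP-D3(BJ)/def2-SVP in the gas phase came out 7.9 kcal/mol too low.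

And the same geometries at other levels? With the saddle point and the minima on both sides kept as optimised at B3LYP-D3(BJ)/def2-SVP, the barrier in electronic energy above the reactant at its lowest located minimum in the gas phase comes to 37.8 kcal/mol at B3LYP-D3(BJ)/def2-SVP, 44.9 kcal/mol at M06-2X/6-311+G(d,p), 41.8 kcal/mol at PBE0-D3(BJ)/def2-SVP, 44.4 kcal/mol at ωB97X-D/def2-TZVP and 44.9 kcal/mol at ωB97M-V/def2-TZVP. Set against the geometry's own level, from B3LYP-D3(BJ)/def2-SVP to M06-2X/6-311+G(d,p)//B3LYP-D3(BJ)/def2-SVP the barrier, counted from the reactant at its lowest located minimum, rises by 7.1 kcal/mol; both barriers are in electronic energy in the gas phase. The next comparison is of the same kind: from B3LYP-D3(BJ)/def2-SVP to PBE0-D3(BJ)/def2-SVP//B3LYP-D3(BJ)/def2-SVP the barrier, counted from the reactant at its lowest located minimum, rises by 4.0 kcal/mol; both barriers are in electronic energy in the gas phase. Likewise, from B3LYP-D3(BJ)/def2-SVP to ωB97X-D/def2-TZVP//B3LYP-D3(BJ)/def2-SVP the barrier, counted from the reactant at its lowest located minimum, rises by 6.6 kcal/mol; both barriers are in electronic energy in the gas phase.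

Last comes where the step leads. The path ends at a reaction energy that comes to 9.5 kcal/mol between the minima at the two ends of the path, in electronic energy at ωB97M-V/def2-TZVP//B3LYP-D3(BJ)/def2-SVP in the gas phase. The step also carries a reaction energy that comes to 8.1 kcal/mol between the reactant and the product, each at its lowest located minimum, in electronic energy at ωB97M-V/def2-TZVP//B3LYP-D3(BJ)/def2-SVP in the gas phase. The calculation also shows a reaction energy that comes to 11.1 kcal/mol between the minima at the two ends of the path, in electronic energy at B3LYP-D3(BJ)/def2-SVP in the gas phase. The blind forecast of 3.0 kcal/mol for the reaction energy in electronic energy between the reactant and the product, each at its lowest located minimum at ωB97M-V/def2-TZVP//B3LYP-D3(BJ)/def2-SVP in the gas phase came out 5.1 kcal/mol too low.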